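Question: how high is the barrier of the step `C[CH:2]=[CH2:1].N[CH2:9][C:4](N)(O)[OH:7]>>N[C:4](O)=[O:7].C[CH2:2][CH2:1][CH2:9]N`, and what does its transition state look like?

The forecaster could see the structures, the bonds that change, the level and the medium, and it could see no number of the calculation. Partner A is `N[CH2:9][C:4](N)(O)[OH:7]`, which bears C4, H7, O7 and C9, and partner B is `[CH2:1]=[CH:2]C`, which bears C1 and C2. C4 carries an amino group, two hydroxyl groups and the aminomethyl group whose carbon is C9. O7 and H7 make up one of the hydroxyl groups. C1 is the methylene end of the alkene, and C2 is the carbon bearing the methyl group. Two bonds form, H7-C2 and C9-C1, and two break, O7-H7 and C4-C9. C4-O7 rises to a double bond and C2-C1 drops to a single bond. At the transition state the reacting atoms form a ring of six atoms: C9, C4, O7, H7, C2 and C1.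

From these structures the forecaster reasoned that the step would be a concerted group transfer through that ring. Carbon migration should be far more demanding than hydrogen migration, because C9 would have to be bonded partly to C4 and to C1 at once with poor directional overlap. The forecaster argued that the reaction would have a strong push in return, from a full carbonyl and a saturated alkene. The amino group on C9 was expected to lower the barrier somewhat against a plain alkyl migration. The barrier was expected to come out of the balance between the costly carbon transfer and the favourable carbonyl formation. The forecaster reasoned that C9-C1 would still be long at the transition state because heavy-atom bonds should form late in such transfers. It thought that H7-C2 would be further advanced. The forecaster concluded that the transition state would be central overall, with the push of the reaction set against the uneven heavy-atom transfer.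

Now the calculation. The path runs in one stage. Energies come next, and unless something else is named, an energy here is an electronic energy at M06-2X/def2-TZVP on geometries from B3LYP-D3(BJ)/def2-SVP in the gas phase, and a barrier is counted from the separated molecules. The whole step brings a reaction energy of -29.0 kcal/mol in electronic energy between the separate, relaxed molecules of the two sides at M06-2X/def2-TZVP//B3LYP-D3(BJ)/def2-SVP in the gas phase. The 97.6 kcal/mol of electronic energy to distort partner A, the 13.0 kcal/mol of electronic energy to distort partner B and the electronic interaction energy of -33.0 kcal/mol between them add up to the barrier of 77.6 kcal/mol in electronic energy above the separated molecules at B3LYP-D3(BJ)/def2-SVP in the gas phase. The height that the question asks for is a barrier in electronic energy above the separated molecules at M06-2X/def2-TZVP//B3LYP-D3(BJ)/def2-SVP in the gas phase that comes to 91.6 kcal/mol. The blind forecast of 45.0 kcal/mol for the barrier in electronic energy above the separated molecules at M06-2X/def2-TZVP//B3LYP-D3(BJ)/def2-SVP in the gas phase came out 46.6 kcal/mol too low.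

The second part of the question concerns the geometry of the saddle point. For the new bond to hydrogen, the path has an H7-C2 distance of 1.31 Å at the transition state and an H7-C2 distance of 1.10 Å at the product end of the path. The blind forecast of 1.40 Å for H7-C2 at the transition state came out 0.09 Å too long, which counts as a hit. The new carbon-carbon bond has a C9-C1 distance of 2.47 Å and a C9-C1 distance of 1.53 Å at the product end of the path. The blind forecast of 2.20 Å for C9-C1 at the transition state came out 0.27 Å too short. On the breaking side, the bond to hydrogen has an O7-H7 distance of 0.97 Å at the reactant end of the path and an O7-H7 distance of 1.28 Å at the transition state. The breaking carbon-carbon bond has a C4-C9 distance of 1.54 Å at the reactant end of the path and a C4-C9 distance of 2.24 Å at the transition state.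

Bond orders add detail, and the charges are IAO charges and the bond orders are of Wiberg's kind, in the IAO basis, at B3LYP-D3(BJ)/def2-SVP. Among the forming bonds, the bond order of H7-C2 at the transition state, 0.46, is larger than that of C9-C1, 0.33. Among the breaking bonds, the bond order of O7-H7 at the transition state, 0.38, and that of C4-C9, 0.38, are about the same. The two bonds whose order moves between single and double show a C4-O7 bond order of 1.36 at the transition state and a C2-C1 bond order of 1.39. In the charges, partner A has given up 0.04 e of charge at the transition state, and partner B has taken up 0.04 e of charge at the transition state.

The remaining matter is how far each bond has come. H7-C2 has covered 47% of the way to its product bond order at the transition state, and C9-C1 has covered 32% of the way to its product bond order. O7-H7 has covered 54% of the way to its product bond order, and C4-C9 has covered 59% of the way to its product bond order. H7-C2 is further along than C9-C1 at the transition state. On average the four forming and breaking bonds stand at 48% of their change in bond order at the transition state, and the structure has a synchronicity of 0.88 at the transition state. The blind forecast that the transition state would be central holds: the transition state is central.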